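`C[C:7](=[CH2:1])[CH2:3][O:9][S@@:8](=O)Cc1ccccc1`

The bonds at stake are C1-S8 and C3-O9, and they sit in this reaction as drawn: `C[C:7](=[CH2:1])[CH2:3][O:9][S@@:8](=O)Cc1ccccc1>>C[C:7]([CH2:1][S:8](=O)(Cc1ccccc1)=[O:9])=[CH2:3]`. As drawn, from left to right, this step is a [2,3] rearrangement of an allyl sulfinate to an allyl sulfone.

I read the left side the way I read any substrate. C7 carries a methyl group, a double bond to the methylene end C1 and a single bond to C3. C3 holds O9, O9 holds S8, and S8 carries a second oxygen and the benzyl group. On the right side, sulfur sits on the carbon at the other end of the chain. C1-S8 forms and C3-O9 breaks. Along the carbon chain, C1-C7 drops to a single bond and C7-C3 rises to a double bond. O9-S8 rises to a double bond as well. At the transition state the reacting atoms form a ring of five atoms: C1, C7, C3, O9 and S8.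

How high is the climb to that ring? From which point is it counted? How far does the number move when the same structures are scored by other methods?

Unless the sentence names something else, read every energy as electronic energy at ωB97M-V/def2-TZVP on geometries from B3LYP-D3(BJ)/def2-SVP in the gas phase and every barrier as measured from the reactant at its lowest located minimum. The climb comes out as a 36.8 kcal/mol barrier at ωB97M-V/def2-TZVP//B3LYP-D3(BJ)/def2-SVP in the gas phase, in electronic energy, above the reactant at its lowest located minimum.

One molecule goes in and one comes out, so there is no pair of separated partners to count from. The path has a minimum at its reactant end, and that is a starting point of its own. The step has a 36.8 kcal/mol barrier at ωB97M-V/def2-TZVP//B3LYP-D3(BJ)/def2-SVP in the gas phase, in electronic energy, above the minimum at the reactant end of the path.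

Now the scoring method, with the structures left as they are. One set of structures, the saddle point and the minima on both sides as optimised at B3LYP-D3(BJ)/def2-SVP, gives a barrier in electronic energy above the reactant at its lowest located minimum in the gas phase of 35.5 kcal/mol at B3LYP-D3(BJ)/def2-SVP, 32.8 kcal/mol at B3LYP/6-31G(d), 39.1 kcal/mol at ωB97X-D/6-311+G(d,p) and 36.8 kcal/mol at ωB97M-V/def2-TZVP.

Two of those scores can be held against the method that produced the geometries. On one side, in electronic energy in the gas phase, the change from B3LYP-D3(BJ)/def2-SVP to B3LYP/6-31G(d)//B3LYP-D3(BJ)/def2-SVP lowers the barrier, counted from the reactant at its lowest located minimum, by 2.7 kcal/mol. On the other side, in electronic energy in the gas phase, the change from B3LYP-D3(BJ)/def2-SVP to ωB97X-D/6-311+G(d,p)//B3LYP-D3(BJ)/def2-SVP raises the barrier, counted from the reactant at its lowest located minimum, by 3.6 kcal/mol.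

And where does the step lead, once sulfur sits on C1? The path ends with a 3.0 kcal/mol reaction energy at B3LYP-D3(BJ)/def2-SVP in the gas phase, in electronic energy, between the minima at the two ends of the path. The step also has a -10.6 kcal/mol reaction energy at ωB97M-V/def2-TZVP//B3LYP-D3(BJ)/def2-SVP in the gas phase, in electronic energy, between the minima at the two ends of the path.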